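`CS[C:4](=[S:6])[O:8][C@@H:3](C)[CH2:2]C#N>>CS[C:4]([SH:6])=[O:8].C/[CH:3]=[CH:2]/C#N`

`CS[C:4](=[S:6])[O:8][C@@H:3](C)[CH2:2]C(C)C>>CS[C:4]([SH:6])=[O:8].CC(C)/[CH:2]=[CH:3]/C`

As drawn, from left to right, either reaction is a Chugaev elimination.

What stays the same in both reactions is the working end of the molecule. The cyanomethyl member and the isobutyl member are each a methyl xanthate of a secondary alcohol: C4 carries a methylthio group, a double bond to S6 and a single bond to O8, and O8 is tied to C3, which also bears a methyl group. Both reactions make and break the same bonds. The H2-S6 bond forms, while the H2-C2 bond and the C3-O8 bond break. C2-C3 rises to a double bond, O8-C4 rises to a double bond, and C4-S6 drops to a single bond. The reacting atoms form a ring of six atoms at the transition state. The one changed group is the group on C3: cyanomethyl in the cyanomethyl member, isobutyl in the isobutyl member. Each of these starts with the methylene carbon C2, the atom that loses H2, and the difference sits right on C2: a cyano group and an isopropyl group, respectively. Both members give the same sulfur product, in which C4 keeps the methylthio group and S6 now holds the former H2. The cyanomethyl member also gives a trans alkene with methyl on C3 and cyano on C2; the isobutyl member gives a trans alkene with methyl on C3 and isopropyl on C2.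

Every barrier below is an electronic energy at B3LYP-D3(BJ)/def2-SVP; both media use one set of geometries, optimised in the gas phase; both members' barriers are counted from the reactant at its lowest located minimum; no lower barrier is named where the two lie within 1.0 kcal/mol. The cyanomethyl member's barrier stands at 36.0 kcal/mol and the isobutyl member's at 34.2 kcal/mol in the gas phase: the isobutyl member has the lower barrier, by 1.8 kcal/mol. In a conductor-like polarizable continuum model of toluene one finds a barrier of 35.0 kcal/mol for the cyanomethyl member and of 32.8 kcal/mol for the isobutyl member; the gap is 2.2 kcal/mol, and the lower barrier is the isobutyl member's. The barriers move by -1.0 kcal/mol for the cyanomethyl member and by -1.4 kcal/mol for the isobutyl member between the gas phase and the conductor-like model of toluene: the gap (the isobutyl member's barrier less the cyanomethyl member's) goes from -1.8 kcal/mol to -2.2 kcal/mol and so moves by 0.4 kcal/mol. Taking the counted pairs of the class together, 119 pairs of 134 reactions, the median size of a barrier's move is 0.8 kcal/mol, that of a gap's move 0.3 kcal/mol; 0.6 kcal/mol or less is the move of eight gaps in ten; taken over the 86 pairs whose gap is called in the gas phase: the same order in the conductor-like model of toluene in 80, the other order in none, too close to call in 6; the class's count takes in this pair too. If a further pair of this class is in question, the gap in the conductor-like model of toluene is usually found within 0.6 kcal/mol of the gap in the gas phase; a barrier by itself moves by 0.8 kcal/mol in the median, at least twice as far as a gap (0.3 kcal/mol); these numbers are on the change of medium alone, not on how true the continuum model is. This pair's gap moves by 0.4 kcal/mol, within the allowance of 0.6 kcal/mol; the order of the two holds, with the isobutyl member the lower in the gas phase as in the conductor-like model of toluene.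

How often such an estimate holds was counted on some computed cases of the class; for further cases it may hold less often.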